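The structures as drawn put an ester group on one alkene carbon and a ring carbonyl group next to each of the two alkene carbons: `[CH:6]#[N+:9][CH2-:5].COC(=O)[C:7]1=[CH:3]C(=O)C=CC1=O>>COC(=O)[C@@:7]12C(=O)C=CC(=O)[C@@H:3]1[CH2:5][N:9]=[CH:6]2`. As drawn, from left to right, this step is a 1,3-dipolar cycloaddition of a nitrile ylide to an alkene.

The ylide `[CH:6]#[N+:9][CH2-:5]` is a chain of three atoms, C6, N9 and C5. Its end carbon C6 bears one hydrogen and a triple bond to N9. N9 carries the formal positive charge. C5, a methylene end with two hydrogens, carries the formal negative charge. No further group sits on this chain.

The alkene `COC(=O)[C:7]1=[CH:3]C(=O)C=CC1=O` is a six-membered ring with two ketone carbonyl groups, placed opposite each other across the ring, and two carbon-carbon double bonds. The reacting one is C7-C3. C7 bears the ester group and one ring carbonyl; C3 bears a hydrogen and the other ring carbonyl. The second double bond lies between two unlabelled ring carbons, each with one hydrogen, and it stands unchanged in the product.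

Two bonds form. C6-C7 forms between the hydrogen-bearing end of the ylide and the ester-bearing alkene carbon. C5-C3 forms between the methylene end and the alkene carbon that bears hydrogen. C7-C3 drops to a single bond.

The product `COC(=O)[C@@:7]12C(=O)C=CC(=O)[C@@H:3]1[CH2:5][N:9]=[CH:6]2` holds a new five-membered ring of C7, C3, C5, N9 and C6, fused to the six-membered ring at C7 and C3. C7 is now a quaternary carbon, and C3 keeps its hydrogen. C6 keeps its hydrogen too and has a double bond to N9, and the formal charges of the ylide are gone.

The geometries come from B3LYP-D3(BJ)/def2-SVP; the barriers, electronic energies in the gas phase, count from the complex of the two partners. The barriers here count from the complex to which the two molecules first bind: at B3LYP/def2-SVP it lies 3.1 kcal/mol below them, and from them the barrier would read -0.1 kcal/mol, a negative number. One caution: in a basis of this size each partner borrows the other's basis functions once the two are close, which lowers the complex and the transition state by a few kcal/mol against the separated molecules (basis-set superposition). The barrier of this step: 3.0 kcal/mol at B3LYP/def2-SVP; 1.7 kcal/mol at B3LYP-D3(BJ)/def2-SVP; the move, -1.3 kcal/mol. In its class, 193 steps computed alike, the same change comes to -2.3 kcal/mol in the median and to between -3.2 kcal/mol and -1.1 kcal/mol in eight of ten: this step lies inside that span. A next step of this class computed alike: its barrier at B3LYP/def2-SVP plus the class's median, give or take 1.2 kcal/mol, is what to expect at B3LYP-D3(BJ)/def2-SVP: it held in eight of ten or more of these steps. For this step too the sum came within the allowance: 0.7 kcal/mol, 1.0 kcal/mol from its barrier at B3LYP-D3(BJ)/def2-SVP; with nothing added the two barriers lie 1.3 kcal/mol apart; this step is itself among the 193 steps counted.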